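In `CN1[CH2:6][CH:3]=[C:7](c2cccc(C(F)(F)F)c2)[CH2:9]1>>Cn1[cH:6][cH:3][c:7](-c2cccc(C(F)(F)F)c2)[cH:9]1.[H][H]` one bond has to be made, H6-H9, and two have to be broken, H6-C6 and C9-H9. The reactant is a five-membered ring of one nitrogen and four carbons, with a methyl group on the nitrogen and one double bond in the ring, between C3 and C7. C6 and C9 are the two methylene carbons, and each is bound to the nitrogen. H6 stands on C6 and H9 on C9, so the two hydrogens that form the new bond start on different carbons, linked through the nitrogen on one side and through C3 and C7 on the other. Each of these two carbons keeps its other hydrogen. C3 carries one hydrogen and keeps it as well. C7 carries the aryl substituent, a phenyl ring with a trifluoromethyl group meta to the bond that joins it to C7, and no bond of that aryl group changes. Removing one hydrogen from each methylene changes the bonding of the whole ring, and three ring bonds are drawn anew. C6-C3 rises to a double bond, C7-C9 rises to a double bond, and C3-C7 drops to a single bond. The ring that results is the pyrrole `Cn1[cH:6][cH:3][c:7](-c2cccc(C(F)(F)F)c2)[cH:9]1`, with the methyl group still on the nitrogen and the aryl group still on C7, and the two hydrogens leave as `[H][H]`. All of these changes belong to the same step, which passes one saddle point.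

Energies are electronic, at B3LYP-D3(BJ)/def2-SVP; the barrier is counted from the minimum at the reactant end of the path; each number in a solvent rests on single points at the gas-phase geometries and is set against the gas phase; 0.5 kcal/mol or less counts as about the same. For this step the calculation finds a barrier of 45.6 kcal/mol in the gas phase. Acetonitrile lowers the barrier by 1.1 kcal/mol in the conductor-like model and lowers it by 0.9 kcal/mol in SMD. Toluene lowers the barrier by 0.6 kcal/mol in the conductor-like model and lowers it by 0.2 kcal/mol in SMD: the second counts as about the same as in the gas phase. Between the two solvents in the conductor-like model the barrier differs by 0.5 kcal/mol, which counts as about the same. By charge is meant the IAO charge. The named atoms are the hydrogens H6 and H9, the methylene carbons C6 and C9, and the alkene carbons C3 and C7: H6-H9 forms, H6-C6 and C9-H9 break, C6-C3 and C7-C9 rise to double bonds, and C3-C7 drops to a single bond. The named atoms bear 0.21 e less charge, whatever its sign, at the transition state than at the reactant end of the path. In every 100 steps computed alike whose named atoms bear over 0.10 e less charge, signs aside, at the transition state, acetonitrile in the conductor-like model lowers the barrier in 31, raises it in 33 and leaves it about the same in 36: this step belongs to the 31 with the lower barrier; in SMD acetonitrile lowers this step's barrier.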